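How high does the barrier of the step `C[Si](C)(C)[C:6]1=[CH:8]C[CH:3]=[CH:9]1.FC[CH:4]=[O:7]>>C[Si](C)(C)[C:6]1=[CH:9][C@H:3]2C[C@@H:8]1[O:7][C@@H:4]2CF` come out at three levels of theory, and how far apart do those values lie?

Two bonds have to be made, C3-C4 and C8-O7, and no bond is drawn as breaking outright. The diene `C[Si](C)(C)[C:6]1=[CH:8]C[CH:3]=[CH:9]1` is a five-membered ring in which C6 carries the trimethylsilyl group and is double-bonded to C8, while C3 is double-bonded to C9. The ends of the diene are C3 and C8. In `[O:7]=[CH:4]CF`, C4 bears the fluoromethyl group and is double-bonded to O7. In the ring, C3-C9 drops to a single bond and C6-C8 drops to a single bond, while C9-C6 rises to a double bond. In the partner, C4-O7 drops to a single bond. The product `C[Si](C)(C)[C:6]1=[CH:9][C@H:3]2C[C@@H:8]1[O:7][C@@H:4]2CF` is bicyclic, with the methylene carbon joining C3 and C8.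

The step drawn here, read from left to right, is a hetero-Diels-Alder reaction of a diene with a heterodienophile.

At the saddle point the reacting atoms C3, C9, C6, C8, O7 and C4 form a ring of six atoms, and the shape is exo. The saddle point and the minima on both sides were optimised at B3LYP-D3(BJ)/def2-SVP, and each other level is a single point on those structures. What barrier does the level of the optimisation give? What do the two other levels give? How far does each of them lie from the value of the optimisation?

The setting, unless another is named: electronic energy, B3LYP-D3(BJ)/def2-SVP, the gas phase, with a barrier measured from the separated molecules.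

The calculation begins with a barrier that comes to 12.2 kcal/mol in electronic energy above the separated molecules at B3LYP-D3(BJ)/def2-SVP in the gas phase. The next single point on the optimised saddle point and minima delivers a barrier that comes to 13.1 kcal/mol in electronic energy above the separated molecules at PBE0-D3(BJ)/def2-TZVP//B3LYP-D3(BJ)/def2-SVP in the gas phase. The remaining single point comes out with a barrier that comes to 17.6 kcal/mol in electronic energy above the separated molecules at ωB97X-D/6-311+G(d,p)//B3LYP-D3(BJ)/def2-SVP in the gas phase.

Now the two ends of the step. The relaxed minima of the optimisation come with a reaction energy of -14.9 kcal/mol in electronic energy between the separate, relaxed molecules of the two sides at B3LYP-D3(BJ)/def2-SVP in the gas phase. The next single point delivers a reaction energy of -18.3 kcal/mol in electronic energy between the separate, relaxed molecules of the two sides at PBE0-D3(BJ)/def2-TZVP//B3LYP-D3(BJ)/def2-SVP in the gas phase. The remaining one comes out with a reaction energy of -14.7 kcal/mol in electronic energy between the separate, relaxed molecules of the two sides at ωB97X-D/6-311+G(d,p)//B3LYP-D3(BJ)/def2-SVP in the gas phase.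

Back to the saddle point, and to the distance of each single point from the level of the optimisation. With B3LYP-D3(BJ)/def2-SVP as the reference, PBE0-D3(BJ)/def2-TZVP//B3LYP-D3(BJ)/def2-SVP moves the barrier, counted from the separated molecules, by no more than 0.9 kcal/mol, in electronic energy in the gas phase: the two values count as about the same. Next, with B3LYP-D3(BJ)/def2-SVP as the reference, ωB97X-D/6-311+G(d,p)//B3LYP-D3(BJ)/def2-SVP gives a barrier, counted from the separated molecules, that is 5.4 kcal/mol higher, in electronic energy in the gas phase.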